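How far have the bonds of this ring and this alkyne moved by the time the pair stands at its transition state? Start from the drawing: `O=[N+]([O-])[c:2]1nc[cH:7][n:1][n:8]1.CC(C)(C)C[C:4]#[CH:6]>>CC(C)(C)C[c:4]1[c:2]([N+](=O)[O-])nc[cH:7][cH:6]1.[N:1]#[N:8]`. In this case, partner A is `O=[N+]([O-])[c:2]1nc[cH:7][n:1][n:8]1`, which bears N1, C2, C7 and N8, and partner B is `[CH:6]#[C:4]CC(C)(C)C`, which bears C4 and C6. As drawn, from left to right, this step is a Diels-Alder reaction of a triazine or pyridazine with an alkyne in which dinitrogen leaves in the same kinetic step. From the saddle point the path followed at this level leads down to the aromatic ring and dinitrogen and passes the bicyclic adduct's geometry without stopping at a minimum.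

Now read the structures, and take partner A to begin with. It is a six-membered ring with three nitrogen atoms. The nitro group stands on C2, and C2 is bonded to N8, which is bonded to N1, which in turn is bonded to C7. In partner B, C6 carries a hydrogen, while C4 carries a methylene group with a tert-butyl group on it. What has to happen? Two bonds must form, C2-C4 and C7-C6, and two must break, C2-N8 and N1-C7. N1 and N8 leave the ring as dinitrogen, and C4 and C6 take their place in a new ring. That leaves you with open questions. Do the four bonds move at one pace? Does the end of the ring with the nitro group behave like the end with the hydrogen on C7? Which partner gives electrons, and what does bending each partner into shape cost?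

Begin with lengths. The ring of partner A has C2-N8 at 1.32 Å at the reactant end of the path and N1-C7 at 1.33 Å. The optimised saddle point has C2-C4 at 2.38 Å and C7-C6 at 2.04 Å and C2-N8 at 1.36 Å and N1-C7 at 1.39 Å at the transition state. How far is that in terms of bonding? For this question, note that the charges are IAO charges and the bond orders are of Wiberg's kind, in the IAO basis, at B3LYP-D3(BJ)/def2-SVP. Here the bond order of C2-C4 at the transition state, 0.25, is smaller than that of C7-C6, 0.41, and the bond order of C2-N8 at the transition state, 1.27, and that of N1-C7, 1.23, are about the same. Across the whole set, on average the four forming and breaking bonds stand at 20% of their change in bond order at the transition state, and the saddle point is early.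

What about the sequence along the path? Along the path C2-C4 changes before C2-N8, and along the path N1-C7 lags behind C7-C6. For the two breaking bonds, along the path N1-C7 and C2-N8 change together. Seen whole, the path runs in two stages through a single transition state, with no minimum between them.

What motion carries the pair across? The calculation finds a single imaginary frequency of 480i cm-1. In that motion, C7-C6 makes up 69% of the stretching of the four forming and breaking bonds in the imaginary mode, and C2-C4 makes up 28% of the stretching of the four forming and breaking bonds in the imaginary mode.

Which way do electrons go? At the saddle point, partner B has given up 0.14 e of charge at the transition state, and partner A has taken up 0.14 e of charge at the transition state.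

Now for energies. What follows is electronic energy at ωB97M-V/def2-TZVP on geometries from B3LYP-D3(BJ)/def2-SVP in the gas phase, with each barrier counted from the separated molecules, wherever nothing else is named. What does the bending cost? Here the electronic distortion energy of partner A at B3LYP-D3(BJ)/def2-SVP in the gas phase, 22.7 kcal/mol, is larger than that of partner B, 12.2 kcal/mol. Against that cost stands an electronic interaction energy of -20.6 kcal/mol between the two distorted partners at the transition state at B3LYP-D3(BJ)/def2-SVP in the gas phase.

How high is the climb? The calculation gives a 19.7 kcal/mol barrier at ωB97M-V/def2-TZVP//B3LYP-D3(BJ)/def2-SVP in the gas phase, in electronic energy, above the separated molecules. And where does the step end? For the whole step, there is a reaction energy of -106.0 kcal/mol at ωB97M-V/def2-TZVP//B3LYP-D3(BJ)/def2-SVP in the gas phase, in electronic energy, between the separate, relaxed molecules of the two sides.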